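Nothing is made or broken in this step: every bond, ring and substituent sits in the same place at both ends, and the same drawing serves for the start and the finish.

`c12nc(NC(=O)CN(C)C)nn2[cH:7][c:2]([c:9](c1-c1cc(C(F)(F)F)ccc1)[CH3:6])-[c:4]1[n:1](-[c:8]2ccc(C#N)cc2)nc[cH:3]1`

The moving part is C2-C4, the bond from the six-membered ring of the fused bicycle to the five-membered pyrazole. The step is the passage of two joined aromatic rings through one plane. The pyrazole holds its cyanophenyl ring through N1-C8. The energies and coordinates are those of a neural network potential named OrbMol v2.

With only the drawing and the motion to go on, the forecaster saw a demanding and an undemanding neighbour on each ring, and judged that this passage paired them well, methyl against H3 and H7 against the aryl ring on N1. The other way through would have driven methyl straight into aryl. The forecaster reasoned that the five-membered ring splayed its substituents outward, which softened the methyl contact compared with a biphenyl, while H7 against C8 looked tighter, though that aryl ring could stay edge-on and lean away. The trifluoromethylphenyl ring seemed to buttress the methyl and keep it from bending off. A face-on attraction between the cyanophenyl ring and the electron-poor fused ring would be lost on the way up, adding a little to the cost. The start was pictured as strongly twisted yet short of perpendicular, with opening bond angles at C2 and C4 absorbing part of the strain at the top.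

Next to the axis, C9 bears a methyl group, C7 bears a hydrogen, N1 bears an aryl ring and C3 bears a hydrogen. In the flat form C9 lines up with C3, and C7 with N1. The zero is the starting minimum, with gas-phase electronic energy, except where stated. The path crosses a saddle point 10.3 kcal/mol above the start in electronic energy and carries a barrier of 12.1 kcal/mol in free energy at 298 K, Grimme's treatment of low modes. The path began from a single initial conformer. The guess for the barrier in electronic energy, 8.0 kcal/mol, lay 2.3 kcal/mol too low.

Now the shape. The twist of one ring against the other reads 1° at the top, against about 75° at the outset and about 80° at the finish. For the twist at the start the guess was 62°, about 13° too narrow. At the top the dihedral angle C9-C2-C4-N1 comes to 179°. C2-C4 passes from 1.48 Å through 1.49 Å at the top to 1.48 Å. The angle C9-C2-C4 reads 123° at the top, against 121° at the outset and 121° at the finish.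

Then the edges. On the edge where C9 faces C3, the closest contact at the top is H6···H3 at 2.02 Å. Where C7 passes N1, H7···C8 closes to 2.21 Å at the top. N1-C8 turns as well on the way. The potential approximates ωB97M-V/def2-TZVPD.

Now compare the ends. The end minus the start is 0.5 kcal/mol in electronic energy, too little to call one the lower. In free energy at 298 K the end lies at 0.6 kcal/mol against the start. Only this passage was computed, not the one that brings C9 past N1.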